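Which groups sit on or next to the reacting atoms of `CO[c:1]1[cH:2][cH:9]c(=O)o[cH:5]1.C[C:6]#[C:7]C=O>>CO[C:1]1=[CH:2][C@@H:9]2C(=O)O[C@H:5]1[C:6](C)=[C:7]2C=O`?

The step drawn here, read from left to right, is a Diels-Alder reaction of a 2-pyrone with an alkyne.

Four carbons of the six-membered pyrone ring take part, in the sequence C9, C2, C1, C5. C9 bears one hydrogen and is bonded to the lactone carbonyl carbon. C2 bears one hydrogen and links C9 to C1. C1 carries the methoxy group. C5 bears one hydrogen and is bonded to the ring oxygen. The two ends of this stretch, C9 and C5, each stand beside one end of the ester link of the ring.

What does the alkyne bring? Its triple bond joins C6 and C7. C6 carries a methyl group and C7 carries a formyl group; neither of these two carbons bears a hydrogen.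

Which atoms of the two molecules meet? Two bonds form: C9-C7 and C5-C6. The formyl-bearing carbon joins the carbon beside the lactone carbonyl, and the methyl-bearing carbon joins the carbon beside the ring oxygen. The methoxy group stands on C1, the neighbour of C5.

What happens to the bonds already present? C9-C2 drops to a single bond, C1-C5 drops to a single bond, and C2-C1 rises to a double bond. The triple bond C7-C6 becomes a double bond. The ester link stays in place, and no bond breaks.

What is new in the product? It is bicyclic, with C9 and C5 as bridgeheads, each still bearing one hydrogen. Three bridges join them: the C2-C1 double bond with the methoxy group, the ester link, and the C7-C6 double bond with the methyl and formyl groups.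

Geometries from B3LYP-D3(BJ)/def2-SVP; on them electronic energies in the gas phase, barriers from the separated molecules.

This step's barrier reads 24.0 kcal/mol at B3LYP/def2-SVP and 14.2 kcal/mol at B3LYP-D3(BJ)/def2-SVP, a move by -9.8 kcal/mol.

In its class, 163 steps computed alike, the same change comes to -9.9 kcal/mol in the median and to between -11.0 kcal/mol and -8.7 kcal/mol in eight of ten: this step lies inside that span.

Add the class's median to a barrier at B3LYP/def2-SVP: in eight of ten or more of these steps the sum lay within 1.2 kcal/mol of the barrier at B3LYP-D3(BJ)/def2-SVP; on a next step of the class allow for as much.

This step's own sum, 14.1 kcal/mol, misses its barrier at B3LYP-D3(BJ)/def2-SVP by 0.1 kcal/mol: within the allowance; without the median added the miss is 9.8 kcal/mol; this step is itself among the 163 steps counted.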